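In the reaction drawn as `COC[C@@H:2](C(C)C)[C:9](=O)[N:3]=[N+:7]=[N-:1]>>COC[C@@H:2](C(C)C)[N:3]=[C:9]=O.[N:7]#[N:1]`, C2-N3 is the bond that forms. C2-C9 and N3-N7 are the bonds that break.

The step drawn here, read from left to right, is a Curtius rearrangement.

What is the reactant? It is a single molecule, an acyl azide. C9 is its carbonyl carbon, with a double bond to oxygen, a single bond to C2 and a single bond to N3. The azide chain runs from N3 through N7 to N1, with double bonds N3-N7 and N7-N1 as drawn, a formal positive charge on N7 and a formal negative charge on N1.

What sits at C2? This carbon is a stereocentre. It bears one hydrogen, an isopropyl group, a methoxymethyl group and C9. The isopropyl and methoxymethyl groups stand on both sides of the arrow unchanged.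

Which bond does what? C2-C9 breaks, and N3-N7 breaks. C2-N3 forms, so C2 is bound to nitrogen on the right where it was bound to carbon on the left. C9-N3 rises to a double bond, and N7-N1 rises to a triple bond.

What stands on the right? There are two molecules. One is an isocyanate, in which N3 bears C2 and a double bond to C9, and C9 bears its oxygen by a double bond. The stereocentre at C2 is drawn with N3 in the place that C9 held. The other is the nitrogen molecule, made of N7 and N1, with neither atom carrying a formal charge.

The geometries come from B3LYP-D3(BJ)/def2-SVP; the barriers, electronic energies in the gas phase, count from the reactant at its lowest located minimum.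

-7.3 kcal/mol: by so much this step's barrier moves from B3LYP-D3(BJ)/def2-SVP, 35.1 kcal/mol, to ωB97M-V/def2-TZVP, 27.8 kcal/mol.

Eight of ten of the 203 steps of its class computed alike show a move between -9.1 kcal/mol and -7.2 kcal/mol, with a median of -8.0 kcal/mol: this step lies inside that span.

A next step of this class computed alike: its barrier at B3LYP-D3(BJ)/def2-SVP plus the class's median, give or take 1.1 kcal/mol, is what to expect at ωB97M-V/def2-TZVP: it held in eight of ten or more of these steps.

Held against this step: the sum, 27.1 kcal/mol, lies 0.7 kcal/mol from the barrier at ωB97M-V/def2-TZVP, 27.8 kcal/mol: inside the allowance.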